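`C=C[C:2]#[N+:6][O-:8].C/[CH:1]=[N:5]/c1ccccc1`

What does this step do to its atoms, and what is attached to the atoms that take part?

Start with the groups. C2 of the nitrile oxide carries a vinyl group, N5 of the imine carries a phenyl group, and C1 of the imine carries a methyl group and one hydrogen. The reaction as drawn is `C=C[C:2]#[N+:6][O-:8].C/[CH:1]=[N:5]/c1ccccc1>>C=C[C:2]1=[N:6][O:8][C@@H:1](C)[N:5]1c1ccccc1`.

The step drawn here, read from left to right, is a 1,3-dipolar cycloaddition of a nitrile oxide to an imine.

On the left stand two separate molecules. The nitrile oxide `C=C[C:2]#[N+:6][O-:8]` is a chain of C2, N6 and O8 with a triple bond between C2 and N6; N6 bears a formal positive charge and O8 a formal negative one. The imine `C/[CH:1]=[N:5]/c1ccccc1` has a double bond between C1 and N5. On the right stands one molecule, `C=C[C:2]1=[N:6][O:8][C@@H:1](C)[N:5]1c1ccccc1`, a five-membered ring that holds C2, N6, O8, C1 and N5. Two bonds are new there: C2-N5 forms, joining the nitrile oxide carbon to the imine nitrogen, and O8-C1 forms, joining the oxygen to the imine carbon. No bond is lost outright: C2-N6 goes from triple to double, and N5-C1 drops to a single bond. The formal charges on N6 and O8 are gone on the product side. C1 is a stereocentre in the product, bonded to O8, N5, the methyl group and its hydrogen.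

One set of geometries, optimised at B3LYP-D3(BJ)/def2-SVP, serves both levels; a reaction energy is the difference between the separate, relaxed molecules of the two sides; the comparison is of electronic energies in the gas phase.

This step's reaction energy reads -39.2 kcal/mol at B3LYP-D3(BJ)/def2-SVP and -44.7 kcal/mol at ωB97M-V/def2-TZVP; that is a shift of -5.5 kcal/mol.

Over 74 counted steps of this class, the median shift is -4.7 kcal/mol and eight of ten fall between -6.1 kcal/mol and -3.9 kcal/mol; this step is among those counted and lies inside that span.

With a further step of this class in hand, the reaction energy at ωB97M-V/def2-TZVP is estimated as the one at B3LYP-D3(BJ)/def2-SVP less 4.7 kcal/mol, usually to within 1.4 kcal/mol, that span's farthest reach from its median; the margin tells how well the one level can stand in for the other in this class, not how accurate either is.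

On this step: -39.2 kcal/mol less 4.7 kcal/mol gives -43.9 kcal/mol; the calculation at ωB97M-V/def2-TZVP has -44.7 kcal/mol; the difference, 0.8 kcal/mol, is inside the margin.

How often such an estimate holds was counted on some computed cases of the class; for further cases it may hold less often.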